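`C[S@:9]([CH2:4][C:7](c1ccco1)=[CH2:2])=[O:1]`

Two bonds to settle: C2-O1 has to form and C4-S9 has to break, in `C[S@:9]([CH2:4][C:7](c1ccco1)=[CH2:2])=[O:1]>>C[S:9][O:1][CH2:2][C:7](c1ccco1)=[CH2:4]`. I read the left side. S9 carries a methyl group, O1 and C4. C4 is a methylene bonded to S9 and C7. C7 carries the furan ring and a double bond to C2, a methylene end. The left side draws S9 as a stereocentre. Now the right side. O1 stands between S9 and C2, and S9 keeps its methyl group. C4 is now a methylene end, double-bonded to C7. So the double bond has moved along the chain. C7-C4 rises to a double bond. C2-C7 drops to a single bond. S9-O1 drops to a single bond as well.

As drawn, from left to right, this step is a [2,3]-sigmatropic rearrangement of an allylic sulfoxide or selenoxide (the Mislow-Evans type).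

The reacting atoms are S9, O1, C2, C7 and C4, and at the transition state they form a ring of five atoms. The furan ring holds none of them. That is my reading of the structures, and I commit to it. I take the open questions in turn along the path.

My terms come now. Energies are given in electronic energy at B3LYP-D3(BJ)/def2-SVP in the gas phase, unless something else is named, and a barrier is counted from the minimum at the reactant end of the path. Bond orders are Wiberg bond orders in the IAO basis and charges are IAO charges.

I look at O1 and C2, then at C4 and S9. 3% into the stretch of the path in which the bonds change, the electronic energy at B3LYP-D3(BJ)/def2-SVP in the gas phase stands at 4.1 kcal/mol above the minimum at the reactant end of the path; C2-O1 is 2.58 Å long (bond order 0.07), C4-S9 is 1.97 Å long (0.74).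

Where does the transition state lie? The transition state lies at 49% of the stretch of the path in which the bonds change. How high is the barrier there? The calculation gives a 13.8 kcal/mol barrier in electronic energy above the minimum at the reactant end of the path at B3LYP-D3(BJ)/def2-SVP in the gas phase. Next to it stands a 25.6 kcal/mol barrier in electronic energy above the minimum at the reactant end of the path at ωB97M-V/def2-TZVP//B3LYP-D3(BJ)/def2-SVP in the gas phase.

What do C2-O1 and C4-S9 look like at that point? 49% into the stretch of the path in which the bonds change, the electronic energy at B3LYP-D3(BJ)/def2-SVP in the gas phase stands at 13.8 kcal/mol above the minimum at the reactant end of the path; C2-O1 is 2.04 Å long (bond order 0.38), C4-S9 is 2.44 Å long (0.38). How far have the forming and breaking bonds changed at the transition state? The two forming and breaking bonds have made 46% of their change in bond order at the transition state, on average: by that measure (under 40% early, over 60% late) it is central; where it lies on the way, in per cent of the stretch, is another measure. The path has a single stage.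

I look once more at C2-O1 and C4-S9. 100% into the stretch of the path in which the bonds change, the electronic energy at B3LYP-D3(BJ)/def2-SVP in the gas phase stands at 1.6 kcal/mol below the minimum at the reactant end of the path; C2-O1 is 1.47 Å long (bond order 0.90), C4-S9 is 2.91 Å long (0.05). At 100% of that stretch the path is not yet at its end: the energy there lies 9.1 kcal/mol above the minimum at the product end of the path. The calculation finds a -10.7 kcal/mol reaction energy in electronic energy between the minima at the two ends of the path at B3LYP-D3(BJ)/def2-SVP in the gas phase. The def2-SVP basis is too small for the bonds of oxidised sulfur. B3LYP-D3(BJ)/def2-SVP puts this step's reaction energy too low: on the same geometries ωB97M-V/def2-TZVP gives -0.2 kcal/mol. In solution an allylic sulfoxide is as a rule more stable than its sulfenate, so that rearrangement usually runs slightly uphill.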